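`CC(=O)[N-:4]/[N+:7](C)=[N:8]/C.c1ccc([C:2]#[CH:1])nc1`

The bonds to make are N8-C2 and N4-C1, and you can read them straight off `CC(=O)[N-:4]/[N+:7](C)=[N:8]/C.c1ccc([C:2]#[CH:1])nc1>>CC(=O)[N:4]1[N:7](C)[N:8](C)[C:2](c2ccccn2)=[CH:1]1`. Nothing has to break outright here. Look also at what is already there: N8-N7 drops to a single bond, and C2-C1, drawn as a triple bond on the left, stands as a double bond on the right.

As drawn, from left to right, this step is a 1,3-dipolar cycloaddition of an azimine to an alkyne.

Take the left side atom by atom. In `C/[N:8]=[N+:7](\C)[N-:4]C(C)=O` you have a chain of three nitrogens, N4, N7 and N8. N4 carries the acetyl group and the formal negative charge, N7 carries a methyl group and the formal positive charge, and N8 carries a methyl group of its own. The partner, `[CH:1]#[C:2]c1ccccn1`, is a terminal alkyne: C1 carries the hydrogen, and C2 carries the pyridine ring, joined through the ring carbon next to the ring nitrogen. What do you find on the right? The right side, `CC(=O)[N:4]1[CH:1]=[C:2](c2ccccn2)[N:8](C)[N:7]1C`, holds a five-membered ring and no formal charges. In that ring N4 keeps the acetyl group, C2 keeps the pyridine ring, and N7 and N8 keep their methyl groups.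

What do you want to know about this step? Where on the path does the transition state lie? How high is it? And do the two new bonds change together, or one after the other? Let us walk the path from the reactant end and answer as we go.

A word on conventions. Unless something else is named, an energy here is an electronic energy at B3LYP-D3(BJ)/def2-SVP in the gas phase, and a barrier is counted from the complex of the two partners. Also, by bond order is meant the Wiberg bond order in the IAO basis, by charge the IAO charge.

Now stop at a point on the climb. Look at the pairs N8 with C2 and N4 with C1. At 25% of the stretch of the path in which the bonds change the electronic energy at B3LYP-D3(BJ)/def2-SVP in the gas phase is 11.4 kcal/mol above the complex of the two partners, with N8-C2 at 2.47 Å (bond order 0.13), N4-C1 at 2.23 Å (0.21).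

Walk on to the top of the climb. Where is it? The transition state comes at 39% of the stretch of the path in which the bonds change. Judged by how far the bond changes have come, the transition state is early. How high does it stand? The saddle point carries a barrier in electronic energy above the complex of the two partners at B3LYP-D3(BJ)/def2-SVP in the gas phase that comes to 13.2 kcal/mol. Right beside it, the calculation has a barrier in electronic energy above the complex of the two partners at ωB97M-V/def2-TZVP//B3LYP-D3(BJ)/def2-SVP in the gas phase that comes to 16.5 kcal/mol.

Now your last question: do the two new bonds go together, or one after the other? Along the path the bonds change in one stage. And where does each new bond reach its mid-mark? N8-C2 is half changed at 61% of the stretch of the path in which the bonds change, and N4-C1 is half changed at 49% of that stretch.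

Walk on, and look at the same two pairs of atoms once more. At 74% of the stretch of the path in which the bonds change the electronic energy at B3LYP-D3(BJ)/def2-SVP in the gas phase is 7.3 kcal/mol below the complex of the two partners, with N8-C2 at 1.88 Å (bond order 0.71), N4-C1 at 1.55 Å (0.90).

At 74% of that stretch the path is not yet at its end: the energy there lies 49.2 kcal/mol above the minimum at the product end of the path. The calculation gives a reaction energy of -56.5 kcal/mol in electronic energy between the minima at the two ends of the path at B3LYP-D3(BJ)/def2-SVP in the gas phase.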